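Look at the two molecules before anything else. The dipole is `[CH2:9]=[N+:6]=[N-:3]`: a methylene end C9, a central nitrogen N6 that is drawn with a positive charge, and a terminal nitrogen N3 that is drawn with a negative one. Its partner is `C/[CH:2]=[CH:8]/[N+](=O)[O-]`, an alkene whose two carbons carry different groups. C2 bears a methyl group, and C8 bears the nitro group. Both ends of the dipole must find a carbon of the double bond, and a ring of five atoms closes.

Which ways can that happen? There are two. On the path called nitro-bearing carbon at nitrogen, C9-C2 forms and N3-C8 forms, and the ring `C[C@@H:2]1[CH2:9][N:6]=[N:3][C@H:8]1[N+](=O)[O-]` results. On the path called nitro-bearing carbon at carbon the dipole is turned round: C9-C8 forms and N3-C2 forms, and you get `C[C@@H:2]1[N:3]=[N:6][CH2:9][C@H:8]1[N+](=O)[O-]`. In both rings the alkene bond is drawn single and C9 is singly bonded to N6.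

What would you say with the structures alone in front of you? The forecaster reasoned that C9 is the nucleophilic end of the dipole and that N3 is the poorer nucleophile. It thought that the nitro group polarizes the alkene, so that C2 should be the electrophilic carbon. Joining C9 to C2 would then pair the matching ends, and the negative charge would gather on C8 next to the nitro group. The forecaster argued that the rival path would set these charges against each other. The forecaster expected that the path with the nitro-bearing carbon at nitrogen would have the lower barrier by a clear gap.

A word on conventions: unless something else is named, an energy here is an electronic energy at ωB97M-V/def2-TZVP on geometries from B3LYP-D3(BJ)/def2-SVP in the gas phase, and a barrier is counted from the separated molecules. On the order of the two barriers, the blind forecast that the nitro-bearing carbon at nitrogen path would have the lower barrier holds: the barrier in electronic energy above the separated molecules at ωB97M-V/def2-TZVP//B3LYP-D3(BJ)/def2-SVP in the gas phase on the nitro-bearing carbon at carbon path, 12.9 kcal/mol, is higher than that on the nitro-bearing carbon at nitrogen path, 10.5 kcal/mol. And how wide is the gap? The blind forecast of 5.0 kcal/mol for the gap by which the nitro-bearing carbon at nitrogen path would lie below the other, both barriers taken in electronic energy above the separated molecules at ωB97M-V/def2-TZVP//B3LYP-D3(BJ)/def2-SVP in the gas phase, came out 2.6 kcal/mol too large. Between the two, the barrier in electronic energy above the separated molecules at ωB97M-V/def2-TZVP//B3LYP-D3(BJ)/def2-SVP in the gas phase of the nitro-bearing carbon at nitrogen path lies 2.4 kcal/mol below that of the nitro-bearing carbon at carbon path. In the calculation, the nitro-bearing carbon at nitrogen path is favoured over the nitro-bearing carbon at carbon path, of the paths computed.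

Now ask what sets the two saddle points apart. You need one more convention here: charges are IAO charges and bond orders are Wiberg bond orders in the IAO basis, at B3LYP-D3(BJ)/def2-SVP. Where do they lie on the way to the ring? The transition state is early in both paths. What do they share? The two paths are about the same in the mean share of their change in bond order that the two forming bonds have made and the charge on C9, all at the transition state.

How evenly do the two new bonds grow? With the nitro-bearing carbon at nitrogen, at the transition state of the nitro-bearing carbon at nitrogen path, N3-C8 is less advanced than C9-C2. With the dipole turned round, N3-C2 and C9-C8 are about equally far along at the transition state of the nitro-bearing carbon at carbon path. As one figure for each path, the synchronicity at the transition state of the nitro-bearing carbon at nitrogen path, 0.66, is smaller than that at the transition state of the nitro-bearing carbon at carbon path, 0.99.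

Then the charges. The alkene carbons of the one saddle point carry -0.09 e on C2 at the transition state of the nitro-bearing carbon at nitrogen path and -0.17 e on C8. The other saddle point has -0.12 e on C2 at the transition state of the nitro-bearing carbon at carbon path and -0.13 e on C8. For the terminal nitrogen, the charge on N3 at the transition state of the nitro-bearing carbon at carbon path, -0.08 e, is more negative than that at the transition state of the nitro-bearing carbon at nitrogen path, -0.05 e.

What about the products? The reaction energy in electronic energy between the separate, relaxed molecules of the two sides at ωB97M-V/def2-TZVP//B3LYP-D3(BJ)/def2-SVP in the gas phase on the nitro-bearing carbon at carbon path, -38.8 kcal/mol, is lower than that on the nitro-bearing carbon at nitrogen path, -35.7 kcal/mol.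

Last, you can look at the barriers on the geometry's own footing: the barrier in electronic energy above the separated molecules at B3LYP-D3(BJ)/def2-SVP in the gas phase on the nitro-bearing carbon at nitrogen path, 7.1 kcal/mol, is lower than that on the nitro-bearing carbon at carbon path, 9.6 kcal/mol.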